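On seeing the structures, the forecaster pictured a single event in which four atoms of the reactant would trade partners inside a small ring. What can be read off the drawing alone? The reactant is `C=[CH:4][C@H:5](N)[C:2](=O)[OH:7]`, and the products are `N[CH:5]=[C:2]=O` and `C=[CH:4][OH:7]`. C5 bears the amino group and is bonded to both C4 and C2. O7 is the hydroxyl oxygen on C2. Between reactant and products, C4-O7 forms, C5-C4 breaks and C2-O7 breaks. The reacting atoms C2, O7, C4 and C5 make a ring of four atoms at the transition state.

How high did the forecaster think the barrier would be? The forecaster reasoned that forming and breaking bonds would overlap poorly in so small a ring, so the barrier should be high. It reasoned that the carbon-oxygen bond of the carboxyl group would be strong, and that the hydroxyl oxygen would be a weak nucleophile toward an alkene carbon with nothing to activate it. The forecaster thought the amino group on C5 might ease the cost somewhat by stabilising the emerging ketene, a premise that is probably mistaken, since an amino group tends to destabilise a ketene.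

Where did it put the transition state? The forecaster judged the step to be endothermic, so the transition state should look like the products. From that it expected C5-C4 to be strongly stretched, and it expected C4-O7 to stand only a little above a normal carbon-oxygen distance.

What has to be known before any of this can be weighed? The geometry at the saddle point comes before anything else. The calculation gives lengths of 1.58 Å for C4-O7 and 1.65 Å for C5-C4 and 2.18 Å for C2-O7 at the transition state.

A length alone does not tell how much bonding remains, and a second measure is needed. A word on terms: by bond order is meant the Wiberg bond order in the IAO basis, by charge the IAO charge, at B3LYP-D3(BJ)/def2-SVP on the data set's geometries. The calculation gives a C4-O7 bond order of 0.71 at the transition state and a C5-C4 bond order of 0.75. For the bond from the carboxyl carbon to the hydroxyl oxygen it gives a C2-O7 bond order of 0.21. On the two breaking bonds: the bond order of C5-C4 at the transition state, 0.75, is larger than that of C2-O7, 0.21.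

How far has each bond come between the two sides? On the forming bond: C4-O7 stands at 65% of its change in bond order at the transition state. On the carbon-carbon bond: C5-C4 stands at 25% of its change in bond order. On the bond from C2 to the hydroxyl oxygen: C2-O7 stands at 81% of its change in bond order. Two comparisons can be made: C4-O7 is further along than C5-C4 at the transition state, and C2-O7 is further along than C5-C4 at the transition state. As an average, the three forming and breaking bonds have made 57% of their change in bond order on average at the transition state.

Where does the charge sit in the ring? The calculation gives C2 with a charge of 0.49 e and O7 with a charge of -0.59 e. For the two remaining ring carbons it gives C4 with a charge of 0.07 e and C5 with a charge of -0.07 e.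

Now the energies, and with them the question of what kind they are and whose. A convention comes with them: what follows is electronic energy at B3LYP-D3/TZVP in the gas phase wherever nothing else is named, with each barrier counted from the reactant as the data set optimised it on its own. The RGD1 data set reports no path followed from this saddle point at a DFT level; it assigned the saddle point to this reaction with a trained classifier; the energies, at B3LYP-D3/TZVP, are the set's own, and the bond orders and charges are ours, at B3LYP-D3(BJ)/def2-SVP on the set's geometries. For the forward direction the calculation gives a barrier in electronic energy at B3LYP-D3/TZVP in the gas phase (above the reactant as the data set optimised it on its own) that comes to 92.1 kcal/mol. Between the two sides it gives a reaction energy of 47.3 kcal/mol in electronic energy at B3LYP-D3/TZVP in the gas phase (between the molecules of the two sides, each as the data set optimised it on its own). For the way back it gives a reverse barrier of 44.9 kcal/mol in electronic energy at B3LYP-D3/TZVP in the gas phase (above the separate products, each as the data set optimised it on its own).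

What became of each item? On the barrier: the blind forecast of 68.0 kcal/mol for the barrier in electronic energy at B3LYP-D3/TZVP in the gas phase (above the reactant as the data set optimised it on its own) came out 24.1 kcal/mol too low. On the position of the transition state: the blind forecast that the transition state would be late does not hold: the transition state is central. On the forming bond: the blind forecast of 1.85 Å for C4-O7 at the transition state came out 0.27 Å too long. On the carbon-carbon bond: the forecast of 2.15 Å for C5-C4 came out 0.50 Å too long.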